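Which bonds change in this step, and how much do I allow on the barrier of a next step of the same class?

The groups at the reacting atoms can be read straight off the reaction as drawn: `Fc1ccccc1[C:8]1=[CH:6][C@H:7]2O[C@@H:1]1[CH:4]=[CH:5]2>>Fc1ccccc1[C:8]#[CH:6].o1[cH:7][cH:5][cH:4][cH:1]1`. The step drawn here, read from left to right, is a retro-Diels-Alder loss of an alkyne from a 7-oxanorbornadiene to a furan.

In the reactant, C8 carries the ortho-fluorophenyl group, and its alkene partner C6 bears a hydrogen. C1 and C7 are the bridgeheads: each bears a hydrogen, and the ring oxygen bridges the two. C1 is bonded to C8 and to C4, and C7 is bonded to C6 and to C5. The aryl group stands on the carbon next to bridgehead C1, and the hydrogen-bearing C6 next to bridgehead C7. The second alkene, C4 and C5, carries a hydrogen on each carbon and no other group.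

Two bonds break in this step: C7-C6 and C1-C8, the two single bonds that tie the aryl-bearing alkene to the bridgeheads. The oxygen stays bonded to both C1 and C7. One product is the alkyne: C8-C6, a double bond in the reactant, is a triple bond here, with the aryl group on C8 and the hydrogen on C6. The other product is the furan, a five-membered ring of the oxygen and four carbons. In it C7-C5 and C4-C1, single bonds in the reactant, are double bonds, C5-C4 is a single bond, and C1, C4, C5 and C7 each bear one hydrogen.

Counted from the reactant at its lowest located minimum: electronic energies, gas phase, geometries from B3LYP-D3(BJ)/def2-SVP throughout. This step's barrier is 35.3 kcal/mol at B3LYP-D3(BJ)/def2-SVP and 33.8 kcal/mol at B3LYP-D3(BJ)/def2-TZVP: it moves by -1.5 kcal/mol. The class's own record, 153 steps computed alike: a median move of -1.6 kcal/mol, eight of ten from -2.4 kcal/mol to -1.2 kcal/mol: this step lies inside that span. The barrier at B3LYP-D3(BJ)/def2-SVP with the class's median added came within 0.8 kcal/mol of the barrier at B3LYP-D3(BJ)/def2-TZVP in eight of ten or more of these steps: allow for as much on a next step of the class. On this step itself 35.3 kcal/mol with the median added gives 33.7 kcal/mol, 0.1 kcal/mol from the 33.8 kcal/mol at B3LYP-D3(BJ)/def2-TZVP: within that allowance. B3LYP-D3(BJ)/def2-TZVP puts this step's barrier too low: on the same geometries ωB97M-V/def2-TZVP gives 41.5 kcal/mol.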